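Question: for the step `C/[CH:8]=[CH:2]\[OH:9]>>[H]/[O+:9]=[C-:2]/[CH2:8]C`, where along the path does the transition state lie, how high is it, and how do the two bonds to the migrating hydrogen change?

Start with the structures as drawn. In the reactant `C/[CH:8]=[CH:2]\[OH:9]` the carbon C2 carries the hydroxyl oxygen O9 and the hydrogen H2, and it is joined by a double bond to C8. C8 bears a methyl group and a hydrogen of its own. In the product `[H]/[O+:9]=[C-:2]/[CH2:8]C` the former H2 stands on C8, which is now part of an ethyl chain. C2 is left with two neighbours, C8 and O9, and is drawn with a formal negative charge next to a formally positive O9. The bond C2-H2 breaks and the bond C8-H2 forms. C2-C8 drops to a single bond, and C2-O9 rises to a double bond. The reacting atoms H2, C2 and C8 make a ring of three atoms at the transition state.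

From the structures alone, the forecaster reasoned that a carbon with only two neighbours should lie much above the fully bonded reactant. It reasoned that the barrier should be this energy cost plus the smaller barrier of the shift run backwards. Since the product was thought to be so much less stable, the forecaster expected a late transition state. The forecaster pictured C2-H2 as changing before C8-H2, with the new bond expected to complete afterwards. It also reasoned that a bridging hydrogen should find no resting place between the two carbons, so that the path would run in one stage over one saddle.

Now follow the path from the reactant end. Two conventions are needed for that: by bond order is meant the Wiberg bond order in the IAO basis, and barriers are counted from the minimum at the reactant end of the path; unless something else is named they are given in electronic energy, in the gas phase, at B3LYP-D3(BJ)/def2-SVP.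

Look at where H2 stands near the start of the stretch: at 7% of the stretch of the path in which the bonds change the electronic energy at B3LYP-D3(BJ)/def2-SVP in the gas phase is 39.3 kcal/mol above the minimum at the reactant end of the path, with C8-H2 at 1.75 Å (bond order 0.06), C2-H2 at 1.14 Å (0.87).

The next thing to ask is where the top of the path lies. For the saddle point the calculation gives a barrier in electronic energy above the minimum at the reactant end of the path at B3LYP-D3(BJ)/def2-SVP in the gas phase that comes to 61.7 kcal/mol. A single-point energy on the same geometry yields a barrier in electronic energy above the minimum at the reactant end of the path at ωB97M-V/def2-TZVP//B3LYP-D3(BJ)/def2-SVP in the gas phase that comes to 59.5 kcal/mol. As to the height, the blind forecast of 70.0 kcal/mol for the barrier in electronic energy above the minimum at the reactant end of the path at B3LYP-D3(BJ)/def2-SVP in the gas phase lies 8.3 kcal/mol over the calculated value.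

In the calculation, the transition state lies at 46% of the stretch of the path in which the bonds change. The blind forecast that the transition state would be late does not hold: judged by how far the bond changes have come, the transition state is central.

How do the two bonds to H2 stand relative to each other? For the bond that breaks, C2-H2 is half changed at 46% of the stretch of the path in which the bonds change, and for the bond that forms, C8-H2 is half changed at 48% of that stretch. Concerning the sequence, the blind forecast that C2-H2 would change before C8-H2 along the path stays open: the calculation does not settle it.

Beyond the saddle, look at H2 once again, now on the product side of the stretch: at 76% of the stretch of the path in which the bonds change the electronic energy at B3LYP-D3(BJ)/def2-SVP in the gas phase is 52.2 kcal/mol above the minimum at the reactant end of the path, with C8-H2 at 1.16 Å (bond order 0.76), C2-H2 at 1.60 Å (0.16).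

Regarding the shape of the whole passage, the blind forecast that the path would run in one stage holds: along the path the bonds change in one stage.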